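Question: which bonds have to be made and which broken, between which labelled atoms, in the step `CC(=O)[C:7]#[N+:1][S-:4].C/[N:9]=[CH:6]/CC(F)F>>CC(=O)[C:7]1=[N:1][S:4][N:9](C)[C@H:6]1CC(F)F`?

The step drawn here, read from left to right, is a 1,3-dipolar cycloaddition of a nitrile sulfide to an imine. This way round is one of two ways in which these two partners could add; calculation alone does not settle which way such partners take in an experiment.

C7-C6 and S4-N9 have to be made. C7-C6 joins the nitrile carbon of `CC(=O)[C:7]#[N+:1][S-:4]` to the imine carbon of `C/[N:9]=[CH:6]/CC(F)F`, and S4-N9 joins the terminal sulfur of the nitrile sulfide to the imine nitrogen. No atom loses a neighbour, and no connection is cut outright. C7-N1 drops from a triple to a double bond. C6-N9 drops to a single bond.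

The left side has two molecules. In the nitrile sulfide, N1 bears a formal positive charge and S4 a formal negative charge. The imine is uncharged. The right side has one molecule, `CC(=O)[C:7]1=[N:1][S:4][N:9](C)[C@H:6]1CC(F)F`, an uncharged ring of five atoms with one double bond inside the ring. The formal charges on N1 and S4 are gone on this side.

An acetyl group sits on C7, a methyl group on N9, and a 2,2-difluoroethyl group and a hydrogen on C6. C6 is a stereocentre in the product, drawn with one configuration.

Throughout this class two molecules become one; energies, geometries and harmonic frequencies alike come from B3LYP-D3(BJ)/def2-SVP, gas phase; each reaction energy is the difference between the separate, relaxed molecules of the two sides: what the product side has, less what the reactant side has; free energies are for ideal gases at 298.15 K, each species at 1 atm. A correction of +18.4 kcal/mol leads from this step's reaction energy of -35.8 kcal/mol in electronic energy to -17.4 kcal/mol in free energy. +15.7 kcal/mol is the entropy term by itself: two freely moving molecules have become one, which trades translation and rotation for vibration; zero-point energy and thermal enthalpy make up the other +2.7 kcal/mol of the correction. Over 22,021 computed steps of every class in which two molecules become one (up to 28 non-hydrogen atoms), around a median of +18.1 kcal/mol, four in five of the corrections lie from +16.1 kcal/mol to +19.7 kcal/mol; so a step of no known class is estimated by its electronic reaction energy plus 18.1 kcal/mol, with 2.0 kcal/mol as the margin. That count is mostly of cycloadditions, though, and a whole class of any kind can lie outside its margin, often at about 15 kcal/mol. +17.5 kcal/mol is the median correction of 69 counted steps of this one class; four in five of them lie from +15.9 kcal/mol to +18.8 kcal/mol; this step lies inside that range. The reaction energy in free energy of a further step of this class is estimated by its electronic reaction energy plus 17.5 kcal/mol, the margin being 1.6 kcal/mol, as far as that range reaches from the median; such a margin covers the correction alone and says nothing of how accurate either reaction energy is. Here the rule by the count of molecules yields -17.7 kcal/mol and the calculation -17.4 kcal/mol: a gap of 0.3 kcal/mol, inside that rule's margin of 2.0 kcal/mol. The class's rule, worked likewise: -35.8 kcal/mol plus 17.5 kcal/mol gives -18.3 kcal/mol, 0.9 kcal/mol from the computed -17.4 kcal/mol, inside the class's margin of 1.6 kcal/mol; the nearer estimate is the coarser one. On the same geometries the more reliable ωB97M-V/def2-TZVP gives this step an electronic reaction energy of -45.1 kcal/mol.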